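`c1ccc([C:2]#[N+:8][S-:9])cc1.COC[C:3]#[CH:6]>>COC[c:3]1[c:2](-c2ccccc2)[n:8][s:9][cH:6]1`

`c1ccc([C:2]#[N+:8][S-:9])cc1.CC[C:3]#[CH:6]>>CC[c:3]1[c:2](-c2ccccc2)[n:8][s:9][cH:6]1`

Read from left to right, both reactions drawn here are of one class: each is a 1,3-dipolar cycloaddition of a nitrile sulfide to an alkyne.

Both the methoxymethyl member and the ethyl member start from the same nitrile sulfide: a phenyl ring on carbon C2, C2 triply bonded to a positively charged nitrogen N8, and N8 carrying a negatively charged sulfur S9. The partner in each case is a terminal alkyne, with the triple bond C3-C6 and a hydrogen on C6. In both members two bonds form: C2-C3 joins the nitrile carbon to the substituted alkyne carbon, and S9-C6 joins the sulfur to the terminal alkyne carbon. No bond breaks as drawn. C2-N8, triple in the nitrile sulfide, is a ring bond in the product, and C3-C6, triple in the alkyne, is a ring bond there as well. The one group that is changed sits directly on a reacting atom, C3. In the methoxymethyl member C3 carries a methylene bound to a methoxy oxygen; in the ethyl member it carries a methylene bound to a methyl group. Each product holds a five-membered ring, an isothiazole. Its ring runs S9, N8, C2, C3, C6, with the phenyl ring on C2, the hydrogen on C6, and the varied group on C3.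

The kind of energy and the medium stay the same throughout: electronic energy, in the gas phase; either member's barrier starts from the separated molecules; no lower barrier is named where the two lie within 1.0 kcal/mol; the energies at both levels rest on the geometries optimised at B3LYP-D3(BJ)/def2-SVP.

The barriers at B3LYP-D3(BJ)/def2-SVP are 7.1 kcal/mol for the methoxymethyl member and 9.1 kcal/mol for the ethyl member: the two lie 2.0 kcal/mol apart, and the methoxymethyl member has the lower barrier.

For the methoxymethyl member the barrier at ωB97M-V/def2-TZVP is 10.8 kcal/mol, for the ethyl member it is 12.6 kcal/mol; between the two lies a gap of 1.8 kcal/mol, the methoxymethyl member being the lower.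

Going from B3LYP-D3(BJ)/def2-SVP to ωB97M-V/def2-TZVP, the barrier of the methoxymethyl member moves by +3.7 kcal/mol, that of the ethyl member by +3.5 kcal/mol; with its sign, as the ethyl member's barrier less the methoxymethyl member's, the gap reads +2.0 kcal/mol and then +1.8 kcal/mol: a move of 0.2 kcal/mol.

Across 383 counted pairs of 291 reactions in this class, barriers move by 3.8 kcal/mol in the median, gaps by 0.3 kcal/mol, each taken without its sign; in eight of ten pairs the gap moves by 0.7 kcal/mol at most; taken over the 134 pairs whose gap is called at B3LYP-D3(BJ)/def2-SVP: the same order at ωB97M-V/def2-TZVP in 111, the other order in none, too close to call in 23; the class's count takes in this pair too.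

If a further pair of this class is in question, take the gap at B3LYP-D3(BJ)/def2-SVP as the estimate of the gap at ωB97M-V/def2-TZVP, usually to within 0.7 kcal/mol; the barriers themselves move at least twice as far: 3.8 kcal/mol in the median against 0.3 kcal/mol; how true either level is lies outside these numbers.

The gap of this pair moves by 0.2 kcal/mol, which lies within the 0.7 kcal/mol that covers eight cases of ten; the pair's order holds: the methoxymethyl member has the lower barrier at B3LYP-D3(BJ)/def2-SVP and at ωB97M-V/def2-TZVP.

How often such an estimate holds was counted on some computed cases of the class; for further cases it may hold less often.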